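What could the forecaster see, and what was hidden from it? It saw the two drawn structures, `C/[C:4](N)=[C:7](\N)C[C:6](=O)[OH:3]` and `C[C:4](N)([OH:3])[C:7]1(N)C[C:6]1=O`, and the list of bonds that change. It saw no energy, no distance and no bond order. The structures alone say this much. The hydroxyl oxygen O3 sits on the carboxyl carbon C6, and a methylene group links C6 to C7. C7 is joined by a double bond to C4, and each of these two carbons carries an amino group. In the product C6-C7 is a new bond that closes a three-membered ring with the carbonyl group in it. C4-O3 forms as well, and C6-O3 breaks. The reacting atoms C4, C7, C6 and O3 make up a ring of four.

How did the forecaster get from there to its guesses? The forecaster reasoned that oxygen attack at C4 would get only weak help from the double bond. It reasoned that the amino groups would stabilise the reactant, and that the product should lose this stabilisation while taking on a carbonyl group inside a three-membered ring. The forecaster concluded that the product should lie well above the reactant, and that the transition state should therefore be late. It expected a very high barrier, since in the forecaster's view the oxygen shift and the ring closure could not proceed in a relaxed geometry. For the geometry, the forecaster pictured the oxygen shift running ahead, so C4-O3 should already be close to a single bond. It thought that C6-C7 would be developed too but would trail the oxygen shift.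

What has to be known to test the geometry? The distances at the saddle point come into question here, and the calculation gives 1.56 Å for C6-C7 and 1.97 Å for C4-O3 and 1.71 Å for C6-O3 at the transition state. For scale, the ring bond ends at a C6-C7 distance of 1.48 Å at the product end of the path, and the new bond to oxygen at a C4-O3 distance of 1.43 Å.

Distances are one measure; how far has each bond changed electronically? A convention is needed for that: charges are IAO charges and bond orders are Wiberg bond orders in the IAO basis, at B3LYP-D3(BJ)/def2-SVP. By this measure the bond order of C6-C7 at the transition state, 0.76, is larger than that of C4-O3, 0.35. Counted as progress, C6-C7 has covered 81% of the way to its product bond order at the transition state, while C4-O3 has covered 38% of the way to its product bond order. For the bond that is given up, C6-O3 has covered 51% of the way to its product bond order. Which of the two new bonds moves when? Along the path C6-C7 changes before C4-O3. The forecaster's guess that C6-C7 would trail the oxygen shift does not hold. Is there any pause between these events? The calculation finds that the path has a single stage. And where does the saddle point stand overall? On that count, the three forming and breaking bonds have made 57% of their change in bond order on average at the transition state.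

Does charge build up where the oxygen is to land? The calculation gives a charge of 0.04 e on C4 at the reactant end of the path and a charge of 0.30 e on C4 at the transition state.

Now the energies, which need their own convention: energies are given in electronic energy at ωB97M-V/def2-TZVP//B3LYP-D3(BJ)/def2-SVP in the gas phase, unless something else is named, and a barrier is counted from the minimum at the reactant end of the path. How high is the climb? The calculation gives a barrier of 77.3 kcal/mol in electronic energy above the minimum at the reactant end of the path at ωB97M-V/def2-TZVP//B3LYP-D3(BJ)/def2-SVP in the gas phase. Where does the path end? It ends at a reaction energy of 41.4 kcal/mol in electronic energy between the minima at the two ends of the path at ωB97M-V/def2-TZVP//B3LYP-D3(BJ)/def2-SVP in the gas phase. Does the height depend on the functional chosen? The calculation shows that on this one geometry the barrier in electronic energy above the minimum at the reactant end of the path in the gas phase comes to 77.7 kcal/mol at B3LYP-D3(BJ)/def2-SVP, 80.0 kcal/mol at M06-2X/def2-TZVP and 77.3 kcal/mol at ωB97M-V/def2-TZVP.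

The guesses can then be taken one at a time. On the height: the blind forecast of 62.0 kcal/mol for the barrier in electronic energy above the minimum at the reactant end of the path at ωB97M-V/def2-TZVP//B3LYP-D3(BJ)/def2-SVP in the gas phase came out 15.3 kcal/mol too low. On the place of the saddle point along the path: the blind forecast that the transition state would be late does not hold: the saddle point is central. On the ring-closing bond: the blind forecast of 1.95 Å for C6-C7 at the transition state came out 0.39 Å too long. On the bond to oxygen: the forecast of 1.75 Å for C4-O3 came out 0.22 Å too short.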